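Structures before anything else: `C[C@H]1[C@H](Cl)[C@H:9]2[CH:1]=[CH:7][C@@H:3]1[C:8](=O)[O:5]2>>O=[C:8]=[O:5].C[C@H]1[C@H](Cl)[CH:9]=[CH:1][CH:7]=[CH:3]1`. C9 carries the ring oxygen O5 and has the chlorine-bearing carbon as its neighbour. C3 carries the carbonyl carbon C8 and has the methyl-bearing carbon as its neighbour. C8 and O5 are bonded to each other, so these two atoms form a bridge between C3 and C9. A second bridge is the double bond between C1 and C7, and a third is the pair of carbons with the chlorine and the methyl group.

The step drawn here, read from left to right, is a retro-Diels-Alder loss of carbon dioxide from the bicyclic adduct of a 2-pyrone and an alkene.

Reading the drawing: two bonds break, C3-C8 and C9-O5, and the bridge leaves as carbon dioxide. C1-C9 rises to a double bond, C3-C7 rises to a double bond, O5-C8 rises to a double bond, and C7-C1 drops to a single bond. What stays behind is a six-membered carbon ring with two double bonds, and the chlorine-bearing and methyl-bearing carbons are still neighbours.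

The saddle point and the minima on both sides were optimised at B3LYP-D3(BJ)/def2-SVP; every other level in these notes is a single point on those structures. Open questions: how high does the saddle point stand above the bicycle at each level? How far apart are the levels for this one saddle point? And what energy separates the bicycle from the two product molecules?

The setting, unless another is named: electronic energy, B3LYP-D3(BJ)/def2-SVP, the gas phase, with a barrier measured from the reactant at its lowest located minimum.

Starting with the level of the optimisation, the step faces a barrier that comes to 34.0 kcal/mol in electronic energy above the reactant at its lowest located minimum at B3LYP-D3(BJ)/def2-SVP in the gas phase. Moving to a different basis set, the saddle point stands at a barrier that comes to 33.6 kcal/mol in electronic energy above the reactant at its lowest located minimum at B3LYP-D3(BJ)/6-31G(d)//B3LYP-D3(BJ)/def2-SVP in the gas phase. The third level differs in functional and in basis set, and there the step faces a barrier that comes to 41.4 kcal/mol in electronic energy above the reactant at its lowest located minimum at M06-2X/def2-TZVP//B3LYP-D3(BJ)/def2-SVP in the gas phase.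

Now the two ends of the step, in the same order of levels. The optimisation level gives a reaction energy that comes to -5.7 kcal/mol in electronic energy between the separate, relaxed molecules of the two sides at B3LYP-D3(BJ)/def2-SVP in the gas phase. The second level gives a reaction energy that comes to -4.8 kcal/mol in electronic energy between the separate, relaxed molecules of the two sides at B3LYP-D3(BJ)/6-31G(d)//B3LYP-D3(BJ)/def2-SVP in the gas phase. The third level gives a reaction energy that comes to -5.2 kcal/mol in electronic energy between the separate, relaxed molecules of the two sides at M06-2X/def2-TZVP//B3LYP-D3(BJ)/def2-SVP in the gas phase.

Back to the saddle point, with each single point set beside the level of the optimisation. Set against B3LYP-D3(BJ)/def2-SVP, B3LYP-D3(BJ)/6-31G(d)//B3LYP-D3(BJ)/def2-SVP moves the barrier, counted from the reactant at its lowest located minimum, by 0.4 kcal/mol: the two values count as about the same; both barriers are in electronic energy in the gas phase. For the third level, set against B3LYP-D3(BJ)/def2-SVP, M06-2X/def2-TZVP//B3LYP-D3(BJ)/def2-SVP raises the barrier, counted from the reactant at its lowest located minimum, by 7.4 kcal/mol; both barriers are in electronic energy in the gas phase.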